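Bonds to make and break in `C1CC1[NH2+:5][BH3-:1].FC(F)[C:7](C1CC1)=[O:9]>>C1CC1[NH:5][BH2:1].FC(F)[C@@H:7](C1CC1)[OH:9]`: H5-O9 and H1-C7 form, H5-N5 and B1-H1 break. The step drawn here, read from left to right, is a transfer of two hydrogens from an amine borane to a carbonyl group. Without labels, the two partners are `[BH3-][NH2+]C1CC1` and `O=C(C(F)F)C1CC1`, and the two products are `BNC1CC1` and `O[C@@H](C(F)F)C1CC1`.

Who holds what, as drawn. Each partner carries a three-membered carbon ring. N5 holds H5, one other hydrogen, B1 and a cyclopropyl ring, and the drawing gives it a formal plus charge. B1 holds H1 and two other hydrogens, and it has a formal minus charge. C7 is the carbonyl carbon: it is double-bonded to O9 and joined to a difluoromethyl group and a cyclopropyl ring. So H5 has to go from nitrogen to oxygen and H1 from boron to carbon, both in the same step. C7-O9 drops to a single bond. On the product side, C7 holds four different groups: the former H1, O9, the difluoromethyl group and the cyclopropyl ring. N5 keeps its other hydrogen and B1 its other two.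

Conventions for these notes: unless something else is named, barriers are counted from the complex of the two partners and given in electronic energy, in the gas phase, at B3LYP-D3(BJ)/def2-SVP. Also, by bond order is meant the Wiberg bond order in the IAO basis.

Two hydrogens to watch along the path, H5 and H1, each with its old bond and its new one. 24% into the stretch of the path in which the bonds change, the electronic energy at B3LYP-D3(BJ)/def2-SVP in the gas phase stands at 4.3 kcal/mol above the complex of the two partners; H5-O9 is 1.62 Å long (bond order 0.13), H1-C7 is 1.70 Å long (0.18), H5-N5 is 1.05 Å long (0.76), B1-H1 is 1.26 Å long (0.75).

Where does the transition state lie? The transition state comes at 39% of the stretch of the path in which the bonds change.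

How high is it? The calculation gives a 5.6 kcal/mol barrier at B3LYP-D3(BJ)/def2-SVP in the gas phase, in electronic energy, above the complex of the two partners. Right beside it stands a 9.7 kcal/mol barrier at ωB97M-V/def2-TZVP//B3LYP-D3(BJ)/def2-SVP in the gas phase, in electronic energy, above the complex of the two partners.

How far have the bonds come there, taken as a set? At the transition state the four forming and breaking bonds stand, on average, at 34% of their change in bond order; under 40% counts as early and over 60% as late, so it is early; the per cent of the stretch measures something else, the place on the way.

Now bond by bond, starting with H5: how do its two bonds compare at the transition state? H5-O9 and H5-N5 are about equally far along at the transition state.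

And how do the two bonds of H1 compare with H5-N5 there? At the transition state, H5-N5 is less advanced than H1-C7, and B1-H1 is further along than H5-N5 at the transition state.

Do H5-O9 and H5-N5 change together or one after the other? Along the path H5-O9 and H5-N5 change together. For the H5 pair in figures, H5-O9 reaches half of its change at 48% of the stretch of the path in which the bonds change, and H5-N5 reaches half of its change at 48% of that stretch. For the H1 pair, H1-C7 reaches half of its change at 42% of that stretch, and B1-H1 reaches half of its change at 41% of that stretch. The path runs in one stage.

Past the transition state, the same four bonds to read: H5-O9, H1-C7, H5-N5 and B1-H1. 77% into the stretch of the path in which the bonds change, the electronic energy at B3LYP-D3(BJ)/def2-SVP in the gas phase stands at 9.9 kcal/mol below the complex of the two partners; H5-O9 is 0.98 Å long (bond order 0.76), H1-C7 is 1.11 Å long (0.81), H5-N5 is 1.78 Å long (0.11), B1-H1 is 1.72 Å long (0.11). From the point at 77% of that stretch the energy has 10.3 kcal/mol yet to fall to the minimum at the product end of the path. In the calculation, the step has a -20.2 kcal/mol reaction energy at B3LYP-D3(BJ)/def2-SVP in the gas phase, in electronic energy, between the minima at the two ends of the path.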